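We start with the groups around the reacting atoms in `CS(=O)(=O)[N:2]=[N+:9]=[N-:3].C[Si](C)(C)[C:6]#[CH:5]>>C[Si](C)(C)[c:6]1[n:2](S(C)(=O)=O)[n:9][n:3][cH:5]1`. On the azide, N2 carries the methylsulfonyl group, N9 stands in the middle and N3 is the free end. On the alkyne, C6 carries the trimethylsilyl group and C5 carries a hydrogen. Two bonds form, N2-C6 and N3-C5. The drawn product holds a five-membered ring of two carbons and three nitrogens.

As drawn, from left to right, this step is a 1,3-dipolar cycloaddition of an azide to an alkyne.

Before any numbers, we retell a blind forecast from these structures. The forecaster reasoned that the sulfonyl group would make both azide termini better electrophiles. It reasoned that the silyl group would leave C5 the more nucleophilic alkyne carbon, which is probably mistaken, since a silyl group normally directs electrophiles to the carbon that carries it, here C6. The forecaster expected a barrier below that of an unactivated azide and alkyne. For the overall energy, the forecaster argued that two new bonds and the new ring should release a great deal of energy. It judged that the sulfonyl and silyl groups would each trim that release.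

Now we need energies on the board. Here the level is ωB97M-V/def2-TZVP//B3LYP-D3(BJ)/def2-SVP in the gas phase, energies are told in electronic energy and a barrier is measured from the separated molecules, save where something else is named. We begin with a 17.3 kcal/mol barrier above the separated molecules, in electronic energy at ωB97M-V/def2-TZVP//B3LYP-D3(BJ)/def2-SVP in the gas phase. The blind forecast of 22.0 kcal/mol for the barrier in electronic energy above the separated molecules at ωB97M-V/def2-TZVP//B3LYP-D3(BJ)/def2-SVP in the gas phase was 4.7 kcal/mol too high.

Let us walk through the other kinds of energy. Next on the board stands an 18.2 kcal/mol barrier above the separated molecules, in electronic energy with zero-point energy at ωB97M-V/def2-TZVP//B3LYP-D3(BJ)/def2-SVP in the gas phase. Beside it we write a 17.7 kcal/mol barrier above the separated molecules, in enthalpy at ωB97M-V/def2-TZVP//B3LYP-D3(BJ)/def2-SVP in the gas phase. The following entry is a 31.0 kcal/mol barrier above the separated molecules, in free energy (harmonic, 1 atm) at ωB97M-V/def2-TZVP//B3LYP-D3(BJ)/def2-SVP in the gas phase. Its companion is a 29.1 kcal/mol barrier above the separated molecules, in free energy (harmonic, 1 M) at ωB97M-V/def2-TZVP//B3LYP-D3(BJ)/def2-SVP in the gas phase.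

The treatment of low modes after Grimme gives each vibration an entropy between that of a harmonic oscillator and that of a free rotor, the softer the vibration the closer to the rotor, while zero-point energy and enthalpy stay harmonic. With that treatment we write a 31.7 kcal/mol barrier above the separated molecules, in free energy (low modes after Grimme, 1 atm) at ωB97M-V/def2-TZVP//B3LYP-D3(BJ)/def2-SVP in the gas phase. Next to it goes a 29.8 kcal/mol barrier above the separated molecules, in free energy (low modes after Grimme, 1 M) at ωB97M-V/def2-TZVP//B3LYP-D3(BJ)/def2-SVP in the gas phase.

Now we keep the geometries and change the method. Level after level on the same structures (the saddle point and the minima on both sides, from B3LYP-D3(BJ)/def2-SVP), the barrier in electronic energy above the separated molecules in the gas phase reads 8.1 kcal/mol at B3LYP-D3(BJ)/def2-SVP, 14.4 kcal/mol at M06-2X/6-31G(d), 13.7 kcal/mol at ωB97X-D/def2-SVP, 19.0 kcal/mol at ωB97X-D/def2-TZVP and 17.3 kcal/mol at ωB97M-V/def2-TZVP. We can draw three arrows from the geometry's own level. From B3LYP-D3(BJ)/def2-SVP to M06-2X/6-31G(d)//B3LYP-D3(BJ)/def2-SVP the barrier, counted from the separated molecules, rises by 6.3 kcal/mol; both barriers are in electronic energy in the gas phase. From B3LYP-D3(BJ)/def2-SVP to ωB97X-D/def2-SVP//B3LYP-D3(BJ)/def2-SVP the barrier, counted from the separated molecules, rises by 5.6 kcal/mol; both barriers are in electronic energy in the gas phase. From B3LYP-D3(BJ)/def2-SVP to ωB97X-D/def2-TZVP//B3LYP-D3(BJ)/def2-SVP the barrier, counted from the separated molecules, rises by 10.9 kcal/mol; both barriers are in electronic energy in the gas phase.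

Continuum solvent comes last. The barrier, counted from the separated molecules, rises by 2.7 kcal/mol on the way from the gas phase into a conductor-like polarizable continuum model of acetonitrile, at B3LYP-D3(BJ)/def2-SVP, in electronic energy, and the barrier, counted from the separated molecules, rises by 1.2 kcal/mol on the way from the gas phase into the SMD (solvation model based on density) continuum model of acetonitrile, at B3LYP-D3(BJ)/def2-SVP, in electronic energy. The barrier, counted from the separated molecules, rises by 1.6 kcal/mol on the way from the gas phase into a conductor-like polarizable continuum model of toluene, at B3LYP-D3(BJ)/def2-SVP, in electronic energy, and the barrier, counted from the separated molecules, moves by 0.1 kcal/mol on the way from the gas phase into the SMD (solvation model based on density) continuum model of toluene, at B3LYP-D3(BJ)/def2-SVP, in electronic energy: the two values count as about the same.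

Where does the step lead? We write a reaction energy of -62.5 kcal/mol between the separate, relaxed molecules of the two sides, in electronic energy at ωB97M-V/def2-TZVP//B3LYP-D3(BJ)/def2-SVP in the gas phase. The blind forecast of -54.0 kcal/mol for the reaction energy in electronic energy between the separate, relaxed molecules of the two sides at ωB97M-V/def2-TZVP//B3LYP-D3(BJ)/def2-SVP in the gas phase was 8.5 kcal/mol too high. The path itself has a reaction energy of -57.9 kcal/mol between the minima at the two ends of the path, in electronic energy at ωB97M-V/def2-TZVP//B3LYP-D3(BJ)/def2-SVP in the gas phase. The board also carries a reaction energy of -59.6 kcal/mol between the minima at the two ends of the path, in electronic energy at B3LYP-D3(BJ)/def2-SVP in the gas phase.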